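Two bonds have to form and one has to break in `C[C:9]#[CH:2].FC(F)[S:3][OH:6]>>C[C:9](=[CH2:2])[S@:3](C(F)F)=[O:6]`: C2-H6 and C9-S3 form, and O6-H6 breaks. Reading along the labels, the alkyne on the left carries a methyl group on C9 and a hydrogen on C2. In the partner, S3 bears a difluoromethyl group and is bonded to O6, and O6 holds H6. On the right, the former H6 stands on C2, S3 is attached to C9, and O6 remains on S3. The triple bond between C2 and C9 is drawn as a double bond in the product, and so is the single bond between S3 and O6. The atoms named in these changes are five: H6, C2, C9, S3 and O6. The step drawn here, read from left to right, is a syn addition of a sulfenic acid to an alkyne over five centres, giving the vinyl sulfoxide.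

Where do the structures come from? The saddle point and the minima on both sides were optimised at B3LYP-D3(BJ)/def2-SVP in the gas phase. The two further levels, M06-2X/6-311+G(d,p) and ωB97X-D/def2-TZVP, are single points on those geometries.

What is open, then? How far does the height of this saddle point differ from level to level, and in which direction? To fix the terms, unless something else is named, an energy here is an electronic energy at B3LYP-D3(BJ)/def2-SVP in the gas phase and a barrier is counted from the separated molecules.

What does the change to the first of the two single-point levels do? In electronic energy in the gas phase, the change from B3LYP-D3(BJ)/def2-SVP to M06-2X/6-311+G(d,p)//B3LYP-D3(BJ)/def2-SVP raises the barrier, counted from the separated molecules, by 10.2 kcal/mol. And for the second of them, in electronic energy in the gas phase, the change from B3LYP-D3(BJ)/def2-SVP to ωB97X-D/def2-TZVP//B3LYP-D3(BJ)/def2-SVP raises the barrier, counted from the separated molecules, by 7.2 kcal/mol.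

How high is the saddle point itself, level by level? The optimised structures give a barrier of 9.1 kcal/mol at B3LYP-D3(BJ)/def2-SVP in the gas phase, in electronic energy, above the separated molecules. The first single point yields a barrier of 19.3 kcal/mol at M06-2X/6-311+G(d,p)//B3LYP-D3(BJ)/def2-SVP in the gas phase, in electronic energy, above the separated molecules. The second single point comes out at a barrier of 16.3 kcal/mol at ωB97X-D/def2-TZVP//B3LYP-D3(BJ)/def2-SVP in the gas phase, in electronic energy, above the separated molecules.

Now the two ends of the step: what separates the vinyl sulfoxide from the alkyne and the sulfenic acid? The geometry's own level yields a -22.9 kcal/mol reaction energy at B3LYP-D3(BJ)/def2-SVP in the gas phase, in electronic energy, between the separate, relaxed molecules of the two sides. For the same minima, the first single point brings a -15.8 kcal/mol reaction energy at M06-2X/6-311+G(d,p)//B3LYP-D3(BJ)/def2-SVP in the gas phase, in electronic energy, between the separate, relaxed molecules of the two sides. Finally, the second single point brings a -27.5 kcal/mol reaction energy at ωB97X-D/def2-TZVP//B3LYP-D3(BJ)/def2-SVP in the gas phase, in electronic energy, between the separate, relaxed molecules of the two sides.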